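A: Bonds first. In `C[Si-:2](C)[S@@H+:6]C>>C[SiH:2](C)[S:6]C`, Si2-H6 forms and S6-H6 breaks.

B: What kind of step is that?

A: As drawn, from left to right, this step is a shift of a hydrogen from sulfur to silicon in the Lewis adduct of a silylene with a single thiol molecule, the second half of the insertion into the S-H bond, computed in the gas phase.

B: Which groups stand on the reacting atoms?

A: Si2 carries two methyl groups and S6 carries one. Si2 and S6 are joined on both sides of the arrow, so H6 passes between neighbours. On the left the drawing puts a formal negative charge on Si2 and a formal positive charge on S6; on the right both atoms are neutral.

B: Then three things are open. How long are the two bonds at the saddle point, how far has each one come there, and which atoms take up or give off charge as H6 moves? Start with the lengths.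

A: The optimised structure has Si2-H6 at 1.71 Å and S6-H6 at 1.59 Å at the transition state. The path opens with an S6-H6 distance of 1.35 Å at the reactant end of the path and closes with an Si2-H6 distance of 1.50 Å at the product end of the path.

B: And how far has each bond come in terms of bond order?

A: The charges are IAO charges and the bond orders are of Wiberg's kind, in the IAO basis, at B3LYP-D3(BJ)/def2-SVP. The calculation has an Si2-H6 bond order of 0.48 at the transition state and an S6-H6 bond order of 0.48. Si2-H6 has covered 54% of the way to its product bond order, and S6-H6 has covered 53% of the way to its product bond order. Si2-H6 and S6-H6 are about equally far along at the transition state.

B: Where does that place the saddle point on the path, and how many stages does the change take?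

A: The saddle point is central, and along the path the bonds change in one stage.

B: What of Si2-S6, the link that stands in both drawings?

A: The saddle point carries an Si2-S6 bond order of 0.68 at the transition state.

B: Now the charge. Which atom gives it up, and which takes it on?

A: The charges start from Si2 with a charge of 0.28 e at the reactant end of the path, S6 with a charge of 0.18 e and H6 with a charge of 0.10 e. Next come Si2 with a charge of 0.50 e at the transition state, S6 with a charge of -0.06 e and H6 with a charge of 0.06 e.

B: How high is the climb, and where does the step end?

A: The setting, unless another is named: free energy (low modes after Grimme, 1 M), M06-2X/def2-TZVP//B3LYP-D3(BJ)/def2-SVP, the gas phase, with a barrier measured from the minimum at the reactant end of the path. The calculation places the climb at a barrier of 10.1 kcal/mol at M06-2X/def2-TZVP//B3LYP-D3(BJ)/def2-SVP in the gas phase, in free energy (low modes after Grimme, 1 M), above the minimum at the reactant end of the path. The step closes with a reaction energy of -53.7 kcal/mol at M06-2X/def2-TZVP//B3LYP-D3(BJ)/def2-SVP in the gas phase, in free energy (low modes after Grimme, 1 M), between the minima at the two ends of the path.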